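We begin at the reactant end of the path, before any bond has started to change, with two separate molecules. Written out with labels on the reacting atoms, the step runs `C/[C:6](C1CC1)=[S+:8]\[O-:3].COC(=O)[CH:5]=[CH2:2]>>COC(=O)[C@H:5]1[C@@:6](C)(C2CC2)[S:8][O:3][CH2:2]1`.

As drawn, from left to right, this step is a 1,3-dipolar cycloaddition of a sulfine (a thiocarbonyl oxide) to an alkene.

Take the sulfine partner. Its reacting unit is the chain of C6, S8 and O3. C6 is joined to S8 by a double bond as drawn, S8 carries the formal positive charge, and O3, bonded to S8 alone, carries the formal negative charge. S8 bears no group of its own. C6 carries two groups and no hydrogen: a methyl group and a cyclopropyl group, attached through one carbon of its three-membered ring.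

The other partner is methyl acrylate. Its double bond runs between C5 and C2. C2 is a methylene end with two hydrogens. C5 carries one hydrogen and the methyl ester group, whose carbonyl carbon is bonded directly to C5.

Now the pencil work. Two bonds form: C6-C5 and O3-C2. No bond is drawn as breaking. C6-S8 drops to a single bond, and C5-C2 drops to a single bond. S8-O3 is drawn as a single bond on both sides of the arrow. The formal charges on S8 and O3 are gone in the product.

As drawn, the two substituted carbons end up bonded to each other: C5 with its ester group, C6 with its methyl and cyclopropyl groups. The sulfine oxygen ends up on the methylene end. Going round the product ring from C5, one meets C6, S8, O3 and C2, and C2 is bonded back to C5: five ring atoms, with sulfur and oxygen bonded to each other. The ester group stands outside that ring on C5, and the methyl and cyclopropyl groups stand outside it on C6. C5 and C6 are both stereocentres as drawn; C5 has its hydrogen and C6 has none.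

The path computed here is the endo one, with the ester carbonyl group s-cis to the C5-C2 double bond, and at its saddle point the reacting atoms form a ring of five atoms.

How far a bond has come means the share that it has made of its change in Wiberg bond order between the path's two ends; energies are electronic, at B3LYP-D3(BJ)/def2-SVP, in the gas phase, counted from the complex of the two partners. This step's barrier is 15.0 kcal/mol and its reaction energy -28.7 kcal/mol. At the saddle point C6-C5 measures 2.41 Å (bond order 0.28) and O3-C2 measures 1.94 Å (bond order 0.45). The 299 steps of its class, computed alike, have a median of 37% for how far the two forming bonds have come at the saddle point, and eight of ten lie between 33% and 39%; here it is 37% on the mean: this step lies inside that span. Cut in two at their median reaction energy, -30.6 kcal/mol, these steps part so: the more downhill half has its saddle points at a median of 36%, the other half at 38%: in this class the bonds have come less far at the saddle points of the more downhill steps; this step is of the less downhill half. Three classes, computed alike and ordered by their median reaction energies, each with that median and, behind it, the median of how far the bonds have come at its saddle points: a 1,3-dipolar cycloaddition of a sulfine (a thiocarbonyl oxide) to an alkyne, 405 steps: -57.5 kcal/mol, 30%; this step's class, 299 steps: -30.6 kcal/mol, 37%; a [1,7]-sigmatropic hydrogen shift, 67 steps: -3.7 kcal/mol, 49%. Eight of ten or more of the steps of this step's class keep within 4 points of its median; allow for as much on a next step of the class; less far the more downhill that next step is. The def2-SVP basis is too small for the bonds of oxidised sulfur. With the geometries unchanged, a better level, ωB97M-V/def2-TZVP, gives this step a barrier of 23.4 kcal/mol and a reaction energy of -24.4 kcal/mol. At ωB97M-V/def2-TZVP the median reaction energy for this step's class would be about -27 kcal/mol in place of -30.6 kcal/mol. At ωB97M-V/def2-TZVP the median reaction energy for the 1,3-dipolar cycloaddition of a sulfine to an alkyne would be about -50 kcal/mol in place of -57.5 kcal/mol.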